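In the step `COC(=O)[N-:3]/[N+:6](C)=[N:7]/C.C[CH:8]=[CH2:1]>>COC(=O)[N:3]1[N:6](C)[N:7](C)[C@H:8](C)[CH2:1]1`, a methoxycarbonyl group sits on N3, methyl groups sit on N6 and N7, a further methyl group sits on C8, and C1 is a methylene end. As drawn, from left to right, this step is a 1,3-dipolar cycloaddition of an azimine to an alkene. The azimine `C/[N:7]=[N+:6](\C)[N-:3]C(=O)OC` is an open chain of three nitrogen atoms with N6 in the middle: N3 bears the formal negative charge, N6 bears the formal positive charge, and N7-N6 is drawn as a double bond. The alkene `[CH2:1]=[CH:8]C` brings the double bond C8-C1. Two bonds form: N7-C8 joins the terminal nitrogen with the methyl group to the alkene carbon with the methyl group, and N3-C1 joins the terminal nitrogen with the methoxycarbonyl group to the methylene carbon. N7-N6 drops to a single bond, and C8-C1 drops to a single bond. The product `COC(=O)[N:3]1[CH2:1][C@@H:8](C)[N:7](C)[N:6]1C` is a saturated five-membered ring of N3, N6, N7, C8 and C1 with no formal charges. C8 carries one hydrogen and is drawn as a stereocentre. The level is B3LYP-D3(BJ)/def2-SVP throughout, and the kind of energy is electronic; barriers are heights above the separated molecules; a solvent model enters by single points alone, on the geometries optimised in the gas phase. The path computed for this step runs through the endo saddle point. The barrier of this step is 6.7 kcal/mol in the gas phase, 9.4 kcal/mol in a conductor-like polarizable continuum model of toluene; that makes a shift of +2.7 kcal/mol. Taking the 203 counted steps of the class together, the median of the shifts is +2.3 kcal/mol, and +1.0 kcal/mol to +3.5 kcal/mol is the span of eight in ten; this step is one of the counted; it lies within that span. As for a further step of this class, the estimate of the barrier in the conductor-like model of toluene is the value in the gas phase plus 2.3 kcal/mol; that estimate has a margin of 1.3 kcal/mol (so far does the span reach from its median); no error of a continuum model is in that margin, only the spread of the shift; the margin of this class is larger than half of its median shift (1.3 kcal/mol against 2.3 kcal/mol): in eight of ten counted steps the barrier shifts the same way, by +1.0 kcal/mol at one end and +3.5 kcal/mol at the other. For the step at hand, 6.7 kcal/mol plus 2.3 kcal/mol gives 9.0 kcal/mol, and the calculation in the conductor-like model of toluene has 9.4 kcal/mol, so that 0.4 kcal/mol lies between the two, inside the margin; with nothing added the gap would be 2.7 kcal/mol. B3LYP-D3(BJ)/def2-SVP puts this step's gas-phase barrier too low: on the same geometries ωB97M-V/def2-TZVP gives 14.2 kcal/mol.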